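Which bonds change in this step, and how high is its barrier?

Look first at the groups in `C/[N:2]=[C:5](\C)[CH-:9][N+:6]#[C:8]C1CC1>>C[n:2]1[c:5](C)[cH:9][n:6][c:8]1C1CC1`: N2 carries a methyl group, C5 carries a methyl group, and C8 carries a cyclopropyl group. As drawn, from left to right, this step is a ring closure of a C-imidoyl nitrile ylide to an imidazole.

The reactant is an open chain. N2 has a double bond to C5, and C5 is joined to C9, which carries one hydrogen and the formal negative charge. C9 is joined to N6, which carries the formal positive charge and has a triple bond to C8. The product is a five-membered ring with no formal charges. One new bond forms, C8-N2, and it joins the two outer atoms of the chain. C9-C5 rises to a double bond. C5-N2 drops to a single bond. C8-N6 drops from a triple to a double bond. In the product, N2 is bonded to three carbons: its methyl carbon, C5 and C8.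

All barriers rest on electronic energies from B3LYP-D3(BJ)/def2-SVP; nothing was optimised in a solvent model: the gas-phase geometries are kept, and the energy in such a model is computed on them as they are; a barrier is counted from the reactant at its lowest located minimum. From the gas phase to a conductor-like polarizable continuum model of toluene this step's barrier goes from 2.3 kcal/mol to 2.4 kcal/mol: a change of +0.1 kcal/mol. Across the 64 steps counted in this class, a median shift of +0.5 kcal/mol is found, and a span of +0.2 kcal/mol to +0.8 kcal/mol for eight of ten; this step belongs to those counted and lies below that span. Should a further step of the class come up, to get the barrier in the conductor-like model of toluene, add 0.5 kcal/mol to the one in the gas phase; the margin that goes with the estimate is 0.3 kcal/mol, the span's greatest distance from the median; no error of a continuum model is in that margin, only the spread of the shift; the margin of this class is larger than half of its median shift (0.3 kcal/mol against 0.5 kcal/mol): in eight of ten counted steps the barrier shifts the same way, by +0.2 kcal/mol at one end and +0.8 kcal/mol at the other. Worked through for this step, 2.3 kcal/mol plus 0.5 kcal/mol equals 2.8 kcal/mol, beside 2.4 kcal/mol computed in the conductor-like model of toluene; the two lie 0.4 kcal/mol apart, outside the margin; without the 0.5 kcal/mol of the rule the gap is 0.1 kcal/mol, the smaller of the two: here the 0.5 kcal/mol takes the estimate further off.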